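Student: Which bonds have to be made and broken in `C[C:3](C)=[S+:7][O-:8].CC(=O)[C:5]#[CH:6]>>CC(=O)[C:5]1=[CH:6][C:3](C)(C)[S:7][O:8]1`, and what can I say about its barrier?

Tutor: Two bonds have to be made, C3-C6 and O8-C5. The bonds that give way keep their atoms joined: C3-S7 drops to a single bond, and C5-C6 drops to a double bond. As drawn, from left to right, this step is a 1,3-dipolar cycloaddition of a sulfine (a thiocarbonyl oxide) to an alkyne.

Let us take the partners one at a time. The sulfine `C[C:3](C)=[S+:7][O-:8]` has a chain of three heavy atoms, C3, S7 and O8. C3 carries two methyl groups and a double bond to S7. S7 carries a formal positive charge, and O8, bonded to S7 alone, carries a formal negative charge. The alkyne `[CH:6]#[C:5]C(C)=O` has a triple bond between C5 and C6. C6 is the terminal carbon and carries one hydrogen. C5 carries an acetyl group, bonded to it through the carbonyl carbon.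

Each end of the three-atom chain has its partner in the alkyne: C3 pairs with C6, the end with the hydrogen, and O8 pairs with C5, the end with the acetyl group. S7 stands between C3 and O8 and takes up no new bond, and S7-O8 is drawn as a single line on both sides of the arrow. At the saddle point the reacting atoms C3, S7, O8, C5 and C6 form a ring of five atoms.

The product `CC(=O)[C:5]1=[CH:6][C:3](C)(C)[S:7][O:8]1` holds a five-membered ring closed by the two new bonds, and both formal charges are gone. C3 now bears its two methyl groups beside C6 and S7, and C5 bears the acetyl group and O8, with a double bond to C6, which keeps its hydrogen.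

Both barriers are electronic energies in the gas phase, counted from the separated molecules, on geometries from B3LYP-D3(BJ)/def2-SVP. This step's barrier reads 17.4 kcal/mol at B3LYP/def2-SVP and 9.3 kcal/mol at B3LYP-D3(BJ)/def2-SVP, a move by -8.1 kcal/mol. Among the 511 steps of its class computed alike the median move is -8.9 kcal/mol; between -10.6 kcal/mol and -6.8 kcal/mol lie eight of ten: this step lies inside that span. A next step of this class computed alike: its barrier at B3LYP/def2-SVP plus the class's median, give or take 2.1 kcal/mol, is what to expect at B3LYP-D3(BJ)/def2-SVP: it held in eight of ten or more of these steps. Tried on this step: 8.5 kcal/mol expected, 9.3 kcal/mol found at B3LYP-D3(BJ)/def2-SVP: off by 0.8 kcal/mol, inside the allowance. Oxidised sulfur needs a larger basis than def2-SVP. With the geometries unchanged, a better level, ωB97M-V/def2-TZVP, gives this step a barrier of 20.0 kcal/mol.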